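`CCOC(=O)[C@H](C)[c:3]1[n:9][s:2][c:8](=O)[o:1]1`

Which bonds of this ring compound change in the step drawn here, and what does each reacting atom bear once carbon dioxide has left?

On the ring carbon C3 sits a stereocentre that bears a hydrogen, a methyl group and an ethyl ester group, and on the ring carbon C8 sits a carbonyl oxygen outside the ring: `CCOC(=O)[C@H](C)[c:3]1[n:9][s:2][c:8](=O)[o:1]1>>CCOC(=O)[C@H](C)[C:3]#[N+:9][S-:2].O=[C:8]=[O:1]`.

As drawn, from left to right, this step is a loss of carbon dioxide from a 1,3,4-oxathiazol-2-one to a nitrile sulfide.

The reactant holds a five-membered ring made of C3, N9, S2, C8 and O1. C3 stands between N9 and O1, and the side chain is its third substituent. C8 stands between S2 and O1. N9 and S2 are joined to each other and carry no substituent, and O1 is the ring oxygen that links C3 to C8. The ester group is attached to the stereocentre and stands outside the ring, one carbon away from C3.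

Two ring bonds break in this step: C3-O1 breaks, and S2-C8 breaks. These two bonds share no atom, so the ring comes apart into two fragments, one holding C3, N9 and S2 with the side chain, the other holding C8, O1 and the carbonyl oxygen. No bond forms between atoms that were apart in the reactant.

In the small fragment, C8-O1 rises to a double bond, and C8 now bears two doubly bonded oxygens as carbon dioxide. In the large fragment, C3-N9 ends as a triple bond, and the open chain ends in S2: N9 bears a formal positive charge and the terminal S2 a formal negative charge. The stereocentre, the methyl group and the ester group are in none of the bonds that change, and the stereocentre is drawn with the same configuration on both sides.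

In this class one molecule passes through the saddle point; level, geometries and harmonic frequencies: B3LYP-D3(BJ)/def2-SVP; an ideal gas, 298.15 K, 1 atm; barriers count from the reactant at its lowest located minimum.

From electronic to Gibbs free energy a barrier adds three changes: zero-point energy, thermal enthalpy, and entropy times minus the temperature.

A correction of -2.7 kcal/mol leads from 32.7 kcal/mol in electronic energy to 30.0 kcal/mol in free energy.

One molecule keeps its translation and nearly all its rotation: the entropy term alone comes to -1.1 kcal/mol.

197 reactions of the class are counted: their median correction is -3.4 kcal/mol, and four of five run from -4.0 kcal/mol to -2.9 kcal/mol; here it lies over that range.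

Taking 3.4 kcal/mol off the electronic barrier of each of these reactions gave the one in free energy to within 0.6 kcal/mol in at least four cases in five: the margin to keep.

Here: 32.7 kcal/mol less 3.4 kcal/mol leaves 29.3 kcal/mol, against 30.0 kcal/mol computed: 0.7 kcal/mol apart, outside the margin.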